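`c1ccc([C:5]#[N+:8][S-:6])cc1.C[C:1]#[C:4]CO>>C[c:1]1[s:6][n:8][c:5](-c2ccccc2)[c:4]1CO`

`c1ccc([C:5]#[N+:8][S-:6])cc1.CS[C:4]#[C:1]C>>CS[c:4]1[c:5](-c2ccccc2)[n:8][s:6][c:1]1C`

Taken from left to right as drawn, each of the two reactions is a 1,3-dipolar cycloaddition of a nitrile sulfide to an alkyne.

The single change between the two structures is the group on C4: the hydroxymethyl member carries a hydroxymethyl group there, the methylthio member a methylthio group. On the left-hand side of each member stand two molecules: the nitrile sulfide, with its phenyl ring on C5 and the chain C5, N8, S6, and an alkyne, whose triple bond joins C1 and C4 and whose C1 carries a methyl group. On the right-hand side of each member stands one molecule with a five-membered ring of one sulfur, one nitrogen and three carbon atoms. The right-hand side has two bonds that the left-hand side lacks: C5-C4 forms and S6-C1 forms, closing the ring. The triple bonds C5-N8 and C4-C1 are gone, and each of these atom pairs is joined by a ring bond. The formal charges on N8 and S6 are gone too. On both sides the changed group sits directly on C4, one of the atoms whose bonds change. In the hydroxymethyl member a methylene carbon is bonded to C4 and carries the oxygen; in the methylthio member the sulfur is bonded to C4 and carries the methyl carbon. On the right-hand side, C4 is the ring neighbour of C5 and C1.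

The four numbers rest on the structures optimised in the gas phase; reaction energies are ranked with their signs, the more negative being the lower, and not ranked at 1.0 kcal/mol or less apart; the level B3LYP-D3(BJ)/def2-SVP and electronic energy are common to the four reaction energies; both reaction energies are defined alike: the difference between the separate, relaxed molecules of the two sides, with the left-hand side subtracted.

The hydroxymethyl member has a reaction energy of -78.5 kcal/mol in the gas phase, the methylthio member one of -77.7 kcal/mol: too close to call, the difference being 0.8 kcal/mol.

For the reaction energy in a conductor-like polarizable continuum model of toluene the calculation returns -76.9 kcal/mol for the hydroxymethyl member and -75.7 kcal/mol for the methylthio member: the hydroxymethyl member is lower in reaction energy by 1.2 kcal/mol.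

The methylthio member's reaction energy less the hydroxymethyl member's equals the energy of an exchange on paper, in which the methylthio member's reaction runs forwards and the hydroxymethyl member's backwards.

Putting the conductor-like model of toluene in place of the gas phase shifts the hydroxymethyl member's reaction energy by +1.6 kcal/mol and the methylthio member's by +2.0 kcal/mol; the difference between the two changes by 0.4 kcal/mol, from +0.8 kcal/mol to +1.2 kcal/mol.

Within the class (434 counted pairs from 325 reactions), a pair's difference changes by a median of 0.2 kcal/mol, against 1.8 kcal/mol for a reaction energy alone, both as sizes; in eight pairs out of ten the change is 0.5 kcal/mol or less; of 229 pairs with a lower member in the gas phase, that member is still the lower in the conductor-like model of toluene in 209, the other one in none, and the call is too close in 20; the pairs counted for the class include this pair.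

If a pair is a new one of this class, take the difference as it stands in the gas phase and use that value in the conductor-like model of toluene: eight pairs out of ten stay within 0.5 kcal/mol; of the 229 ranked pairs the ranking survives in 209; single reaction energies are shifted at least twice as much, 1.8 kcal/mol against 0.2 kcal/mol in the median; whether the continuum model is right in itself, these counts do not say.

Held against that rule, this pair's difference changes by 0.4 kcal/mol, within the rule's 0.5 kcal/mol; in the gas phase no lower member can be named, while in the conductor-like model of toluene the hydroxymethyl member lies lower.

How often such an estimate holds was counted on some computed cases of the class; for further cases it may hold less often.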